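I start with the drawing: `CCC[C:6]#[N+:5][S-:7].CNC(=O)[CH:2]=[CH2:8]>>CCC[C:6]1=[N:5][S:7][CH2:8][C@H:2]1C(=O)NC`. C6 carries the propyl group and sits next to N5. S7 sits on the other side of N5. C2 carries the amide group. C8 carries only hydrogens, so it is a methylene end. Two bonds form: C6-C2 and S7-C8. C2-C8 drops to a single bond, and C6-N5 drops from a triple to a double bond. The product ring has five atoms.

As drawn, from left to right, this step is a 1,3-dipolar cycloaddition of a nitrile sulfide to an alkene.

Now, what should happen? The forecaster reasoned that the amide group lowers the alkene's empty orbital. It expected that to speed the addition. The forecaster thought nitrile sulfides were high-energy, weakly bound dipoles. It expected a low barrier. The forecaster reasoned that two pi bonds are traded for two sigma bonds and that the unstable dipole is consumed. It expected a strongly exothermic reaction. The forecaster thought the weaker sulfur-carbon bond would make it less so than an oxygen analogue.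

I need an energy now. The level is ωB97M-V/def2-TZVP//B3LYP-D3(BJ)/def2-SVP in the gas phase and the energies are given in electronic energy, unless something else is named; a barrier is counted from the separated molecules.

How high is the saddle point? The calculation finds a 1.6 kcal/mol barrier in electronic energy above the separated molecules at ωB97M-V/def2-TZVP//B3LYP-D3(BJ)/def2-SVP in the gas phase. For that height, the blind forecast of 9.0 kcal/mol for the barrier in electronic energy above the separated molecules at ωB97M-V/def2-TZVP//B3LYP-D3(BJ)/def2-SVP in the gas phase came out 7.4 kcal/mol too high. A second starting point gives a 12.5 kcal/mol barrier in electronic energy above the complex of the two partners at ωB97M-V/def2-TZVP//B3LYP-D3(BJ)/def2-SVP in the gas phase. Same saddle point, new number.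

I walk through the kinds of energy now, starting from the bare electronic one. Zero-point energy is the next term, and I write down a 3.0 kcal/mol barrier in electronic energy with zero-point energy above the separated molecules at ωB97M-V/def2-TZVP//B3LYP-D3(BJ)/def2-SVP in the gas phase. Enthalpy comes next, and I note a 2.3 kcal/mol barrier in enthalpy above the separated molecules at ωB97M-V/def2-TZVP//B3LYP-D3(BJ)/def2-SVP in the gas phase.

The free energy of activation is the difference in Gibbs energy between the saddle point and the starting molecules at a chosen temperature and standard state. Taking it gives a 16.9 kcal/mol barrier in free energy (harmonic, 1 atm) above the separated molecules at ωB97M-V/def2-TZVP//B3LYP-D3(BJ)/def2-SVP in the gas phase. With the low modes treated separately, I get a 17.2 kcal/mol barrier in free energy (low modes after Grimme, 1 atm) above the separated molecules at ωB97M-V/def2-TZVP//B3LYP-D3(BJ)/def2-SVP in the gas phase. On to the standard state, where the harmonic count gives a 15.0 kcal/mol barrier in free energy (harmonic, 1 M) above the separated molecules at ωB97M-V/def2-TZVP//B3LYP-D3(BJ)/def2-SVP in the gas phase. The low-mode treatment on that same state gives a 15.3 kcal/mol barrier in free energy (low modes after Grimme, 1 M) above the separated molecules at ωB97M-V/def2-TZVP//B3LYP-D3(BJ)/def2-SVP in the gas phase.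

Where does the step lead? I land on a -51.3 kcal/mol reaction energy in electronic energy between the separate, relaxed molecules of the two sides at ωB97M-V/def2-TZVP//B3LYP-D3(BJ)/def2-SVP in the gas phase. The blind forecast of -54.0 kcal/mol for the reaction energy in electronic energy between the separate, relaxed molecules of the two sides at ωB97M-V/def2-TZVP//B3LYP-D3(BJ)/def2-SVP in the gas phase came out 2.7 kcal/mol too low. The path ends with a -40.3 kcal/mol reaction energy in electronic energy between the minima at the two ends of the path at ωB97M-V/def2-TZVP//B3LYP-D3(BJ)/def2-SVP in the gas phase. Another level gives a -32.0 kcal/mol reaction energy in electronic energy between the minima at the two ends of the path at B3LYP-D3(BJ)/def2-SVP in the gas phase.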